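Here is my step: `[CH2:6]=[CH:9]CN(c1c(NC(c2ccc(Cl)c(c2)O)=O)cc(c[c:8]1)Cl)C(c1cc(c(Cl)cc1)O)=O>>c1(Cl)c(cc(C(=O)N2C[C@@H:9]([c:8]3c2c(NC(=O)c2ccc(Cl)c(c2)O)cc(c3)Cl)[CH2:6])cc1)O`.

One bond has to form: C9-C8. No bond breaks as drawn. C6-C9 drops to a single bond. In kind, the step is a five-membered ring closure by an aryl radical onto an allyl group. In the reactant, C8 is the radical carbon of the aromatic ring. C9 is the inner alkene carbon of the allyl group, and C6 is its terminal methylene. In the product, the radical centre is C6, outside the new ring.

Now the neighbours. The ring carbon next to C8 bears an amide nitrogen. That nitrogen holds the allyl group through its methylene link. It also holds a benzoyl group carrying a chlorine and a hydroxyl. On the other side of that ring carbon stands a second amide nitrogen, with the same substituted benzoyl group. The aromatic ring with the radical carbon bears a chlorine as well.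

What do I ask of the transition state? How close are C9 and C8 there? Has C6-C9 stretched? I take that structure now. It has C9-C8 at 2.31 Å in the transition structure and a C6-C9 distance of 1.34 Å in the transition state. I set the reactant beside it, and its alkene bond shows C6-C9 measuring 1.33 Å at the start of the path. The product then has C9-C8 of length 1.51 Å at the product end of the path and a C6-C9 distance of 1.48 Å at the product end of the path.

Now the energies: the measure is gas-phase free energy (298 K, 1 atm, Grimme's treatment of low modes), from the reactant-side minimum. OrbMol v2 (a neural network potential) provided both energies and geometries. How high is the climb? The step has a barrier that comes to 2.6 kcal/mol. And where does the step finish? I land on a reaction energy of -33.8 kcal/mol between the two end minima. The path was traced from one starting conformer. The potential approximates ωB97M-V/def2-TZVPD.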